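I begin with the groups that sit next to the metal, and I want the whole step in front of me first. `Fc1cccc2c1OC[C@@H](c1ccccc1)[C:2]2=[O:5].[RuH2:1]<-1<-2(<-[C-]#[O+])<-[P](CC[NH:3]1CC[P]2(C)C)(C)C>>Fc1cccc2c1OC[C@@H](c1ccccc1)[C@H:2]2[O-:5].[RuH+:1]<-1<-2(<-[C-]#[O+])<-[P](C)(C)CC[NH:3]2CC[P]1(C)C`. In the starting complex Ru1 carries carbon monoxide and an amine pincer with two dimethylphosphino arms. Beside those ligands I see Ru1 carrying H1 and a second hydride. Arrows in the drawing mark ligands that give both electrons of the bond. N3 sits in the middle of the pincer and carries its own hydrogen, H3.

I turn to the partner. It is a ketone: C2 carries O5, and its ring holds an ether oxygen and is fused to a fluorinated benzene ring, with a phenyl group on the carbon beside C2. The two molecules form a single complex at the start. The step is the shift of a hydride from a pincer complex of ruthenium to a carbonyl group, as far as the ion pair. I mark the atoms that move. By the drawing, C2-H1 forms while Ru1-H1 breaks. Geometries and energies rest on the neural network potential OrbMol v2.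

The drawing leaves me with questions. How far has H1 gone at the top? Does Ru1 let go of H1 entirely by the finish? Does H3 reach O5, and does it leave N3? What does the climb cost, and where does the finish lie against the outset?

No bond lengths are given for the start and the end, as too few were checked. I stay with the saddle point, then, and take the moving hydrogen first. C2-H1 is 1.61 Å at the top, and Ru1-H1 is 1.77 Å at the top. At the top the angle Ru1-H1-C2 comes to 149°. Now the carbonyl and the pincer nitrogen. O5-C2 comes to 1.25 Å at the top, and at the top Ru1-N3 is 2.18 Å. Now the hydrogen on the pincer. At the top O5···H3 measures 1.76 Å, and N3-H3 is 1.04 Å at the top. The angle N3-H3-O5 measures 160° at the top.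

I follow both hydrogens to the finish, where C2 carries the former H1 and O5 bears the negative charge. At the end H1 still bridges to Ru1, though the drawing shows no bond. H3 stays on N3, and at the end it holds O5 in an ion pair, and its own move was not followed.

Energies remain. OrbMol v2 approximates ωB97M-V/def2-TZVPD, and a small network taught at this level on similar steps corrected its electronic energies. Zero-point energy is not part of the electronic energies, while a hydrogen moves in this step. Barriers are counted from the first minimum, in gas-phase electronic energy. From that zero I read a climb of 6.4 kcal/mol to the saddle point. The start is one located arrangement of the partners, in one conformer, which need not be the lowest. Counted from the start, the final form is 3.1 kcal/mol higher. I also note 3.3 kcal/mol for the reverse step. I stop my notes there. This is one step of the cycle, from a complex treated as already formed.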